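I start with the bonds. The two partners are `NN=[N+:8]=[CH-:3]` and `[H]/N=[CH:6]/C`, and the product is `[H]/N=[C:6](/C)[CH2:3]/[N:8]=N/N`. I read the labels one by one. C3 is the terminal carbon of the first partner, drawn with a negative formal charge, and it is joined to N8, which is drawn with a positive one. C6 is the imine carbon of the second partner. It carries a methyl group and the hydrogen H6. In the product C3 is joined to C6 and bears the former H6. So C3-C6 forms, C3-H6 forms, and C6-H6 breaks. In effect C3 goes in between C6 and its hydrogen. C3, C6 and H6 make a ring of three atoms at the saddle point, and N8 stands outside that ring. Which other reactions change the same bonds?

The members of the class share this much: C3-H6 and C3-C6 form, C6-H6 breaks, and C3-N8 changes its bond order, from two reactant molecules, in the RGD1 data set, computed anew at B3LYP-D3(BJ)/def2-SVP. Nothing else is shared by rule. The numbers of the class are counted over 36 of the reactions of this class from the RGD1 data set that we have computed anew, each with a path of our own that joins its two ends.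

I take the lengths before the energies. How long are the three changing bonds at the saddle points of the class? For the new bond to hydrogen I find a median C3-H6 length of 1.22 Å at the transition states of the class. For the carbon-carbon contact there is a median C3-C6 length of 2.30 Å, with a 90th-percentile C3-C6 length of 2.43 Å. For the bond that gives up its hydrogen I have only a 10th-percentile C6-H6 length of 1.36 Å.

Now I turn the card on my own case, bond by bond. What does it say, and where does the optimised saddle point land? On the hydrogen's new bond, the class card's estimate of 1.22 Å for C3-H6 at the transition state, made without this reaction, came out 0.07 Å too short. On the carbon-carbon bond, the class card's estimate of 2.29 Å for C3-C6 at the transition state, made without this reaction, came out 0.08 Å too short. On the old bond to hydrogen, the class card's estimate of 1.45 Å for C6-H6 at the transition state, made without this reaction, came out 0.11 Å too long. The optimised saddle point itself has C3-H6 at 1.29 Å and C3-C6 at 2.37 Å and C6-H6 at 1.34 Å at the transition state.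

Lengths alone do not tell me how far a bond has come. I need a scale, and here bond orders are Wiberg bond orders in the IAO basis, at B3LYP-D3(BJ)/def2-SVP. Which of the two bonds to H6 has come further? By that scale, C6-H6 and C3-H6 are about equally far along at the transition state. And the carbon-carbon bond against the hydrogen's new bond? Here at the transition state, C3-H6 is further along than C3-C6. Where on the path does the saddle point stand? In the calculation, this is a central transition state.

Now the energies. I fix the convention once: what follows is electronic energy at ωB97M-V/def2-TZVP on geometries from B3LYP-D3(BJ)/def2-SVP in the gas phase wherever nothing else is named, with each barrier counted from the complex of the two partners. How high do the barriers of the class lie? The anchor is a median barrier of the class of 29.7 kcal/mol in electronic energy above the complex of the two partners. Toward the bottom of the spread stands a 10th-percentile barrier of the class of 23.3 kcal/mol.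

What does the card say for my reaction? Here the class card's estimate of 29.8 kcal/mol for the barrier in electronic energy above the complex of the two partners at ωB97M-V/def2-TZVP//B3LYP-D3(BJ)/def2-SVP in the gas phase, made without this reaction, came out 4.8 kcal/mol too high. How well does the card do over its own members? That count gives a mean absolute error of 5.3 kcal/mol for the card's own estimate of the barrier in electronic energy (the median of the other members), each member left out in turn.

Last, my own case as calculated. What lies at the far end of the path? The product side shows a reaction energy of -62.1 kcal/mol in electronic energy between the minima at the two ends of the path at ωB97M-V/def2-TZVP//B3LYP-D3(BJ)/def2-SVP in the gas phase. And the climb to the saddle point comes out as a barrier of 25.0 kcal/mol in electronic energy above the complex of the two partners at ωB97M-V/def2-TZVP//B3LYP-D3(BJ)/def2-SVP in the gas phase.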